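The question: how high is the barrier of this step, and which numbers can that word stand for at one and the same saddle point?

On the reacting atoms of the step `C[N-:9][N+:6]#[C:5]C(F)(F)F.C/[CH:4]=[CH:7]\[N+](=O)[O-]>>C[N:9]1[N:6]=[C:5](C(F)(F)F)[C@@H:4](C)[C@H:7]1[N+](=O)[O-]`, C5 carries the trifluoromethyl group and N9 carries a methyl group. Among the atoms of the other partner, C4 carries a methyl group and C7 carries the nitro group. N6 stands between C5 and N9.

As drawn, from left to right, this step is a 1,3-dipolar cycloaddition of a nitrile imine to an alkene.

Two bonds form, C5-C4 and N9-C7, while C4-C7 drops to a single bond and C5-N6 drops from a triple to a double bond. The product holds a five-membered ring.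

The forecaster reasoned that the trifluoromethyl group drains electron density from one partner and the nitro group from the other. It expected a weaker orbital match between the two, and it expected a barrier raised by that. The forecaster pictured the nitrile imine as a dipole of high energy. It reasoned that exchanging two pi bonds for two sigma bonds should release energy. It expected part of that gain to be offset by lost conjugation between the alkene and the nitro group.

For the numbers, unless something else is named, an energy here is an electronic energy at ωB97M-V/def2-TZVP on geometries from B3LYP-D3(BJ)/def2-SVP in the gas phase and a barrier is counted from the separated molecules. The calculation places the saddle point at a barrier that comes to 4.0 kcal/mol in electronic energy above the separated molecules at ωB97M-V/def2-TZVP//B3LYP-D3(BJ)/def2-SVP in the gas phase. On the height of this saddle point, the blind forecast of 12.0 kcal/mol for the barrier in electronic energy above the separated molecules at ωB97M-V/def2-TZVP//B3LYP-D3(BJ)/def2-SVP in the gas phase came out 8.0 kcal/mol too high.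

Each further kind of energy belongs to the same saddle point and the same separated molecules. The zero-point correction brings a barrier that comes to 5.3 kcal/mol in electronic energy with zero-point energy above the separated molecules at ωB97M-V/def2-TZVP//B3LYP-D3(BJ)/def2-SVP in the gas phase. Enthalpy, the next kind, shows a barrier that comes to 4.7 kcal/mol in enthalpy above the separated molecules at ωB97M-V/def2-TZVP//B3LYP-D3(BJ)/def2-SVP in the gas phase. With free energy comes a barrier that comes to 20.5 kcal/mol in free energy (harmonic, 1 atm) above the separated molecules at ωB97M-V/def2-TZVP//B3LYP-D3(BJ)/def2-SVP in the gas phase. The treatment of low modes then gives a barrier that comes to 19.9 kcal/mol in free energy (low modes after Grimme, 1 atm) above the separated molecules at ωB97M-V/def2-TZVP//B3LYP-D3(BJ)/def2-SVP in the gas phase.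

The standard state for dissolved molecules is a molar concentration of each species in place of a pressure of the gas. Under that state the harmonic treatment shows a barrier that comes to 18.6 kcal/mol in free energy (harmonic, 1 M) above the separated molecules at ωB97M-V/def2-TZVP//B3LYP-D3(BJ)/def2-SVP in the gas phase. The low-mode treatment under the same state shows a barrier that comes to 18.0 kcal/mol in free energy (low modes after Grimme, 1 M) above the separated molecules at ωB97M-V/def2-TZVP//B3LYP-D3(BJ)/def2-SVP in the gas phase.

There remains the starting point of the count, since the two partners also form a complex at the reactant end of the path. From that complex the calculation counts a barrier that comes to 9.6 kcal/mol in electronic energy above the complex of the two partners at ωB97M-V/def2-TZVP//B3LYP-D3(BJ)/def2-SVP in the gas phase. The same zero yields a barrier that comes to 11.8 kcal/mol in free energy (low modes after Grimme, 1 M) above the complex of the two partners at ωB97M-V/def2-TZVP//B3LYP-D3(BJ)/def2-SVP in the gas phase.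

The path ends with a reaction energy of -70.7 kcal/mol in electronic energy between the minima at the two ends of the path at ωB97M-V/def2-TZVP//B3LYP-D3(BJ)/def2-SVP in the gas phase. Its two minima also show a reaction energy of -63.7 kcal/mol in electronic energy between the minima at the two ends of the path at B3LYP-D3(BJ)/def2-SVP in the gas phase. The relaxed molecules show a reaction energy of -76.3 kcal/mol in electronic energy between the separate, relaxed molecules of the two sides at ωB97M-V/def2-TZVP//B3LYP-D3(BJ)/def2-SVP in the gas phase. The blind forecast of -50.0 kcal/mol for the reaction energy in electronic energy between the separate, relaxed molecules of the two sides at ωB97M-V/def2-TZVP//B3LYP-D3(BJ)/def2-SVP in the gas phase came out 26.3 kcal/mol too high.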